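The ethyl member: `CC[C:3]#[N+:8][CH-:7][C:2](C)=[C:6](C)[CH3:10]>>CC/[CH:3]=[N:8]/[CH:7]=[C:2](/C)[C:6](C)=[CH2:10]`. The cyano member: `C[C:6]([CH3:10])=[C:2](C)[CH-:7][N+:8]#[C:3]C#N>>C[C:6](=[CH2:10])/[C:2](C)=[CH:7]\[N:8]=[CH:3]\C#N`. As drawn, from left to right, either reaction is a [1,6] shift of hydrogen from a methyl group, cis to the dipole on the far carbon of the vinyl group, to the nitrile carbon of a C-vinyl nitrile ylide, giving a 2-azatriene.

The single change between the two structures is the group on C3: the ethyl member carries an ethyl group there, the cyano member a cyano group. All other atoms of the two reactants are drawn alike. Each reactant is a nitrile ylide with a formal positive charge on N8 and a formal negative charge on C7, and C3 is triply bonded to N8. C7 bears one hydrogen and is joined to C2, which bears a methyl group and is doubly bonded to C6. C6 bears two methyl groups, and one of them, C10, holds the migrating hydrogen H10. In both reactions the H10-C3 bond forms and the H10-C10 bond breaks. C10-C6 rises to a double bond, C6-C2 drops to a single bond and C2-C7 rises to a double bond. The varied group is attached directly to C3, an atom that gains a bond. Each product is an uncharged azatriene: C10 is a terminal methylene carbon, N8 is doubly bonded to C3, and C3 bears the former H10 and the ethyl or cyano group.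

A barrier means, for both members, the height above the reactant at its lowest located minimum; the barriers are given in electronic energy, in the gas phase; which barrier is the lower is said only for gaps over 1.0 kcal/mol; the geometries come from B3LYP-D3(BJ)/def2-SVP for both levels. At M06-2X/def2-TZVP, the ethyl member has a barrier of 15.8 kcal/mol and the cyano member one of 17.5 kcal/mol; between the two lies a gap of 1.7 kcal/mol, the ethyl member being the lower. The ethyl member comes to a barrier of 14.8 kcal/mol at ωB97M-V/def2-TZVP, the cyano member to one of 16.6 kcal/mol, a gap of 1.8 kcal/mol with the ethyl member as the lower. Between M06-2X/def2-TZVP and ωB97M-V/def2-TZVP the two barriers move by -1.0 kcal/mol (the ethyl member) and -0.9 kcal/mol (the cyano member): the gap (the cyano member's barrier less the ethyl member's) goes from +1.7 kcal/mol to +1.8 kcal/mol and so moves by 0.1 kcal/mol. Over 123 counted pairs, made of 113 reactions of this class, 0.9 kcal/mol is the median size of a barrier's move and 0.1 kcal/mol that of a gap's; eight of ten gaps move by 0.4 kcal/mol or less; where the gap is called at M06-2X/def2-TZVP, in 40 pairs, the order holds at ωB97M-V/def2-TZVP in 38, turns in none and is too close to call in 2; this pair is one of those counted. If a further pair of this class is in question, the estimate of the gap at ωB97M-V/def2-TZVP is the gap at M06-2X/def2-TZVP, to within 0.4 kcal/mol in eight cases of ten; against a gap's 0.1 kcal/mol, a barrier's own median move is 0.9 kcal/mol: twice as much or more; none of these numbers says how accurate either level is. Worked on this pair: a move of 0.1 kcal/mol, within the allowance of 0.4 kcal/mol; and the order stands: the lower barrier is the ethyl member's at M06-2X/def2-TZVP and at ωB97M-V/def2-TZVP.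

How often such an estimate holds was counted on some computed cases of the class; for further cases it may hold less often.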